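`CC(C)[C:6]#[N+:4][CH2-:7].C1CC[C:9](=[O:3])C1`

Both reactions use the same ketone, cyclopentanone `O=C1CCCC1`, and the same reacting chain of three atoms, C6, N4 and C7, with a formal positive charge on N4 and a formal negative charge on the methylene end C7. Drawn out, the isopropyl member is `CC(C)[C:6]#[N+:4][CH2-:7].C1CC[C:9](=[O:3])C1>>CC(C)[C:6]1=[N:4][CH2:7][O:3][C:9]12CCCC2`, and the cyclopropyl member is `C1CC1[C:6]#[N+:4][CH2-:7].C1CC[C:9](=[O:3])C1>>C1CC[C:9]2(C1)[C:6](C1CC1)=[N:4][CH2:7][O:3]2`. In each, two bonds form in the same step. C6-C9 joins the end of the chain to the carbonyl carbon, and C7-O3 joins the methylene end to the carbonyl oxygen. C9-O3 drops to a single bond, and C6-N4 drops from a triple to a double bond. Each product holds a new five-membered ring that shares one carbon with the cyclopentane ring.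

One thing differs: the group on C6, isopropyl in `[CH2-:7][N+:4]#[C:6]C(C)C` and cyclopropyl in `[CH2-:7][N+:4]#[C:6]C1CC1`. Neither group takes part in the bond changes as drawn, yet each is attached directly to a reacting atom, and C6 gains a bond to C9. The other new bond lies at the opposite end of the chain. What does exchanging the group do to the barrier? Does C6-C9, at the site of the change, stand differently at the transition state, and what of C7-O3?

Unless something else is named, an energy here is an electronic energy at ωB97M-V/def2-TZVP on geometries from B3LYP-D3(BJ)/def2-SVP in the gas phase and a barrier is counted from the separated molecules. From the cyclopropyl member to the isopropyl member the barrier in electronic energy above the separated molecules at ωB97M-V/def2-TZVP//B3LYP-D3(BJ)/def2-SVP in the gas phase goes down by 1.7 kcal/mol, from 6.6 kcal/mol to 4.9 kcal/mol.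

The transition states come next. The bond orders are of Wiberg's kind, in the IAO basis, at B3LYP-D3(BJ)/def2-SVP. The transition state is early in both members. The bond to examine at the outset is C6-C9, on the atom that carries the group, and then C7-O3 at the methylene end. The two members are about the same in the C6-C9 distance, the C7-O3 distance, the share of its change in bond order that C6-C9 has made and the share of its change in bond order that C7-O3 has made, all at the transition state.

Which of the two new bonds has come further within each member? At the transition state of the isopropyl member, C7-O3 is less advanced than C6-C9, and at the transition state of the cyclopropyl member, C6-C9 is further along than C7-O3.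

Where does each step end? The two drawn products again differ in the group on C6 alone. The reaction energy in electronic energy between the separate, relaxed molecules of the two sides at ωB97M-V/def2-TZVP//B3LYP-D3(BJ)/def2-SVP in the gas phase for the cyclopropyl member, -57.8 kcal/mol, and that for the isopropyl member, -58.6 kcal/mol, are about the same.

The method behind the geometries has its own pair of barriers. The barrier in electronic energy above the separated molecules at B3LYP-D3(BJ)/def2-SVP in the gas phase for the isopropyl member, 3.3 kcal/mol, is lower than that for the cyclopropyl member, 4.9 kcal/mol.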